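`CCC[CH2:4][S:8][S@:7](C(C)(C)C)=[O:9]`

What is the barrier of the step below, and how does the quoted value depend on the kind of energy and on the level of theory?

Five atoms, C4, H4, O9, S7 and S8, make up the ring in which the bonds change, and the labelled reaction shows them: `CCC[CH2:4][S:8][S@:7](C(C)(C)C)=[O:9]>>CCC[CH:4]=[S:8].CC(C)(C)[S:7][OH:9]`. On the left, C4 carries the propyl chain and is bonded to H4 and S8. S8 is bonded to S7, which bears the tert-butyl group and O9. On the right, the former H4 sits on O9 and S8 has parted from S7. The drawing therefore asks for three changes among the sigma bonds: H4-O9 forms, H4-C4 breaks and S8-S7 breaks. In the same step C4-S8 rises to a double bond and S7-O9 drops to a single bond. As drawn, from left to right, this step is a syn elimination of a thiosulfinate over five centres, giving a thiocarbonyl compound and a sulfenic acid.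

How high does the saddle point stand above the reactant? And what becomes of that height when the energy is counted another way, or when the same geometries go to another level?

The level is ωB97M-V/def2-TZVP//B3LYP-D3(BJ)/def2-SVP in the gas phase, the energies are given in electronic energy and a barrier is counted from the reactant at its lowest located minimum, unless something else is named. For this step the calculation arrives at a 27.8 kcal/mol barrier at ωB97M-V/def2-TZVP//B3LYP-D3(BJ)/def2-SVP in the gas phase, in electronic energy, above the reactant at its lowest located minimum.

Zero-point energy is the vibrational energy that a molecule keeps even in its lowest vibrational state. With this term the step has a 24.2 kcal/mol barrier at ωB97M-V/def2-TZVP//B3LYP-D3(BJ)/def2-SVP in the gas phase, in electronic energy with zero-point energy, above the reactant at its lowest located minimum. The next entry on the ladder is a 24.0 kcal/mol barrier at ωB97M-V/def2-TZVP//B3LYP-D3(BJ)/def2-SVP in the gas phase, in enthalpy, above the reactant at its lowest located minimum. Then comes a 24.9 kcal/mol barrier at ωB97M-V/def2-TZVP//B3LYP-D3(BJ)/def2-SVP in the gas phase, in free energy (harmonic, 1 atm), above the reactant at its lowest located minimum. Treating the low modes separately brings a 24.6 kcal/mol barrier at ωB97M-V/def2-TZVP//B3LYP-D3(BJ)/def2-SVP in the gas phase, in free energy (low modes after Grimme, 1 atm), above the reactant at its lowest located minimum. The standard state is the remaining choice, and the harmonic treatment then has a 24.9 kcal/mol barrier at ωB97M-V/def2-TZVP//B3LYP-D3(BJ)/def2-SVP in the gas phase, in free energy (harmonic, 1 M), above the reactant at its lowest located minimum. The treatment of the low modes gives a 24.6 kcal/mol barrier at ωB97M-V/def2-TZVP//B3LYP-D3(BJ)/def2-SVP in the gas phase, in free energy (low modes after Grimme, 1 M), above the reactant at its lowest located minimum.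

The same ladder can be climbed at the level that produced the geometries. Going from electronic energy to electronic energy with zero-point energy at B3LYP-D3(BJ)/def2-SVP in the gas phase lowers the barrier, counted from the reactant at its lowest located minimum, by 3.6 kcal/mol. Going from electronic energy to enthalpy at B3LYP-D3(BJ)/def2-SVP in the gas phase lowers the barrier, counted from the reactant at its lowest located minimum, by 3.8 kcal/mol. Going from electronic energy to free energy (harmonic, 1 atm) at B3LYP-D3(BJ)/def2-SVP in the gas phase lowers the barrier, counted from the reactant at its lowest located minimum, by 2.9 kcal/mol.

What does the barrier come to when the geometries stay and the level alone is exchanged? With the saddle point and the minima on both sides kept as optimised at B3LYP-D3(BJ)/def2-SVP, the barrier in electronic energy above the reactant at its lowest located minimum in the gas phase comes to 17.2 kcal/mol at B3LYP-D3(BJ)/def2-SVP, 17.8 kcal/mol at PBE0-D3(BJ)/def2-SVP, 20.4 kcal/mol at ωB97X-D/def2-SVP and 27.8 kcal/mol at ωB97M-V/def2-TZVP. Two of these values can also be put as shifts against the level of the geometries. Going from B3LYP-D3(BJ)/def2-SVP to PBE0-D3(BJ)/def2-SVP//B3LYP-D3(BJ)/def2-SVP, in electronic energy in the gas phase, moves the barrier, counted from the reactant at its lowest located minimum, by 0.6 kcal/mol: the two values count as about the same. Going from B3LYP-D3(BJ)/def2-SVP to ωB97X-D/def2-SVP//B3LYP-D3(BJ)/def2-SVP, in electronic energy in the gas phase, raises the barrier, counted from the reactant at its lowest located minimum, by 3.2 kcal/mol.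

The path ends at the thiocarbonyl compound `CCCC=S` and the sulfenic acid `CC(C)(C)SO`. The step has a 10.4 kcal/mol reaction energy at B3LYP-D3(BJ)/def2-SVP in the gas phase, in electronic energy, between the minima at the two ends of the path. The same step has an 18.1 kcal/mol reaction energy at ωB97M-V/def2-TZVP//B3LYP-D3(BJ)/def2-SVP in the gas phase, in electronic energy, between the minima at the two ends of the path.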